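Begin at the reactant end of the path, before any bond has started to change. You are looking at this reaction as drawn: `COC[SiH2:7][O:9]/[CH:8]=[CH:6]\[C:4](C)=[O:5]>>COC[SiH2:7][O:5]/[C:4](C)=[CH:6]\[CH:8]=[O:9]`. Take the left side on its own, `COC[SiH2]O/C=C\C(C)=O`, and then the right side, `COC[SiH2]O/C(C)=C\C=O`. As drawn, from left to right, this step is a 1,5-shift of a silyl group between the two oxygens of a silyl enol ether of a 1,3-dicarbonyl compound.

What do you have on the left? Read the chain outward from silicon. Si7 carries two hydrogens and a methoxymethyl group, and its remaining bond goes to O9. The methoxymethyl group is bonded to silicon through its methylene carbon, and its ether oxygen is bonded to that carbon. O9 is bonded to C8, C8 is double-bonded to C6, C6 is joined to C4, and C4 carries a methyl group and the carbonyl oxygen O5. C8 and C6 each bear one hydrogen. On the five-atom stretch O9, C8, C6, C4, O5, the one carbon substituent is that methyl group on C4.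

Where does the silicon go? It goes to the other oxygen. O5-Si7 forms and O9-Si7 breaks: one bond forms and one bond breaks, both at the same silicon.

And the chain between the two oxygens? Each of its four bonds changes its order. C4-C6 rises to a double bond. C8-O9 rises to a double bond. O5-C4 drops to a single bond. C6-C8 drops to a single bond.

What do you find on the right? Si7 is now bonded to O5, and it keeps its two hydrogens and its methoxymethyl group. O5 is bonded to C4, C4 keeps its methyl group, and C4 is double-bonded to C6. C8 has become the carbon of an aldehyde group, with its hydrogen and a double bond to O9.

Which groups have moved? The silyl group alone. The two ends of the step thus differ at one place: on the left the silyl group is on the oxygen attached to the hydrogen-bearing C8, and on the right it is on the oxygen attached to the methyl-bearing C4.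

Counted from the minimum at the reactant end of the path, the energies are electronic, at B3LYP-D3(BJ)/def2-SVP in the gas phase; how far a bond has come is measured by the share made of its change in Wiberg bond order from end to end of the path. The step has a barrier of 7.2 kcal/mol and a reaction energy of +0.1 kcal/mol. The saddle point has O5-Si7 at 1.93 Å (bond order 0.45) and O9-Si7 at 1.90 Å (bond order 0.48). There the two forming and breaking bonds have come 48% of their way on the mean; in its class, 31 steps computed alike, the median is 50% and eight of ten lie between 49% and 50%: this step lies at the lower edge of that span, within a point of its end. These steps split at their median reaction energy, +0.7 kcal/mol: the less uphill half has its saddle points at a median of 49%, the other half at 50%: within a point of each other: in this class the two halves do not part; this step is of the less uphill half. Beside two other classes computed alike, from the most downhill on, each with its median reaction energy and the median of how far the bonds have come at its saddle points: 247 steps of the kind a retro-Diels-Alder loss of carbon dioxide from the bicyclic adduct of a 2-pyrone and an alkyne: -53.1 kcal/mol, 39%; 68 steps of the kind a 1,3-dipolar cycloaddition of a diazo compound to a carbonyl group: -10.5 kcal/mol, 42%; this step's own class, 31 steps: +0.7 kcal/mol, 50%. Within one point of the median of this step's class: there lie eight of ten or more of its steps, and so much a next step of the class has to allow for.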